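The trifluoromethyl member: `FC(F)(F)[C:8]1=[CH:1][C@H:4]2O[C@@H:2]1[CH:6]=[CH:9]2>>FC(F)(F)[c:8]1[cH:1][cH:4]o[cH:2]1.[CH:9]#[CH:6]`. The 3,5-difluorophenyl member: `Fc1cc(F)cc([C:8]2=[CH:1][C@@H:4]3O[C@H:2]2[CH:6]=[CH:9]3)c1>>Fc1cc(F)cc(-[c:8]2[cH:1][cH:4]o[cH:2]2)c1.[CH:9]#[CH:6]`.

The pair shown is made of two reactions of a single class: each time, from left to right as drawn, a retro-Diels-Alder loss of an alkyne from a 7-oxanorbornadiene to a furan.

One swap separates the two starting materials: the trifluoromethyl member has a trifluoromethyl group on C8, and the 3,5-difluorophenyl member has a 3,5-difluorophenyl group on C8. On the left of each arrow stands one bicyclic molecule, with an oxygen bridging C2 and C4 and with double bonds at C1-C8 and C6-C9. On the right stand two molecules: the furan, whose ring holds C8, C1, C4, C2 and the oxygen, and the alkyne made of C6 and C9, the same molecule in both members. Two bonds break, the same two in both reactions: C4-C9 and C2-C6. The right-hand side joins no pair of atoms that was unjoined on the left; what it has new are multiple bonds. C4-C1 rises to a double bond, and so does C8-C2. C1-C8 drops to a single bond. C6-C9 rises to a triple bond. On the left-hand side the changed group sits on C8, an atom whose ring bonds C1-C8 and C8-C2 both change, and right next to C2, whose bond C2-C6 breaks. C4, the other atom that gives up a bond, is reached from C8 through C1. On the right-hand side the group sits on C8 of the furan, between C1 and C2.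

The four reaction energies are electronic energies, computed for the gas phase; two reaction energies within 1.0 kcal/mol of each other are too close to call; otherwise the more negative one is named as the lower; right-hand side less left-hand side, taken between the separate, relaxed molecules of the two sides: that is either member's reaction energy; the four numbers rest on the structures optimised at B3LYP-D3(BJ)/def2-SVP. Taken at B3LYP-D3(BJ)/def2-SVP, the reaction energy is 14.2 kcal/mol in the trifluoromethyl member's case and 15.1 kcal/mol in the 3,5-difluorophenyl member's: too close to call, the difference being 0.9 kcal/mol. At B3LYP-D3(BJ)/def2-TZVP the reaction energy of the trifluoromethyl member is 9.6 kcal/mol and that of the 3,5-difluorophenyl member 10.8 kcal/mol; the two differ by 1.2 kcal/mol, with the trifluoromethyl member the lower. The difference, the 3,5-difluorophenyl member's reaction energy less the trifluoromethyl member's, is what a formal exchange would cost or give: the 3,5-difluorophenyl member's reaction forwards together with the trifluoromethyl member's backwards. The step from B3LYP-D3(BJ)/def2-SVP to B3LYP-D3(BJ)/def2-TZVP changes the reaction energy of the trifluoromethyl member by -4.6 kcal/mol and that of the 3,5-difluorophenyl member by -4.3 kcal/mol; the difference between the two changes by 0.3 kcal/mol, from +0.9 kcal/mol to +1.2 kcal/mol. Within the class (202 counted pairs from 157 reactions), one reaction energy shifts by 4.6 kcal/mol and a pair's difference by 0.3 kcal/mol (median sizes); in eight pairs out of ten the difference changes by 0.9 kcal/mol at most; 108 pairs can be ranked at B3LYP-D3(BJ)/def2-SVP, and at B3LYP-D3(BJ)/def2-TZVP the ranking is unchanged in 97, reversed in none and lost, as too close, in 11; the pairs counted for the class include this pair. If a further pair from the class is to be judged, the difference at B3LYP-D3(BJ)/def2-TZVP can be put equal to the one at B3LYP-D3(BJ)/def2-SVP, a rule that is off by 0.9 kcal/mol or less eight times out of ten; of the 108 ranked pairs the ranking survives in 97; a difference changes by 0.3 kcal/mol in the median, a reaction energy on its own shifts by 4.6 kcal/mol: at least twice as much; the counts compare one setting with the other and give no verdict on either level. This pair: a change of 0.3 kcal/mol in the difference, within the 0.9 kcal/mol that covers eight pairs in ten; and a ranking is possible at B3LYP-D3(BJ)/def2-TZVP (the trifluoromethyl member lower) but not at B3LYP-D3(BJ)/def2-SVP.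

How often such an estimate holds was counted on some computed cases of the class; for further cases it may hold less often.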